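`Clc1cccc(/[CH:5]=[S+:6]/[O-:7])c1.CS[CH:4]=[CH2:3]`

The ring of atoms in which the bonds change has five members: C5, S6 and O7 from one partner, C3 and C4 from the other. The step as drawn is `Clc1cccc(/[CH:5]=[S+:6]/[O-:7])c1.CS[CH:4]=[CH2:3]>>CS[C@@H:4]1[O:7][S:6][C@H:5](c2cccc(Cl)c2)[CH2:3]1`. As drawn, from left to right, this step is a 1,3-dipolar cycloaddition of a sulfine (a thiocarbonyl oxide) to an alkene.

The partners are best read one at a time. In `[O-:7]/[S+:6]=[CH:5]/c1cccc(Cl)c1` the chain of C5, S6 and O7 carries a formal plus charge on S6 and a formal minus charge on O7, and C5 bears one hydrogen and the chlorinated benzene ring. In `[CH2:3]=[CH:4]SC` the double bond joins C3, a methylene end, to C4, which bears the methylthio group through its sulfur. The drawn product `CS[C@H:4]1[CH2:3][C@@H:5](c2cccc(Cl)c2)[S:6][O:7]1` holds a saturated ring of five atoms, in the sequence S6, O7, C4, C3, C5, and both C4 and C5 are stereocentres in it. The formal charges of S6 and O7 are gone from that drawing. Two bonds form, C5-C3 and O7-C4, and no atom leaves: C5 bonds to the methylene end, and O7 bonds to the carbon bearing the methylthio group. C5-S6 drops to a single bond, and C3-C4 drops to a single bond. The path followed has the endo shape, named by the methylthio group.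

With the structures read, the calculation takes over. The level is B3LYP-D3(BJ)/def2-SVP in the gas phase and the energies are given in electronic energy, unless something else is named; a barrier is counted from the complex of the two partners. By bond order is meant the Wiberg bond order in the IAO basis, by charge the IAO charge.

Along the path, the atoms to look at are C5 and C3 on one side, O7 and C4 on the other. 3% into the stretch of the path in which the bonds change, the electronic energy at B3LYP-D3(BJ)/def2-SVP in the gas phase stands at 3.8 kcal/mol above the complex of the two partners; C5-C3 is 2.58 Å long (bond order 0.11), O7-C4 is 2.78 Å long (0.04).

Where on this stretch does the transition state lie? The transition state comes at 36% of the stretch of the path in which the bonds change. Attention stays on C5-C3 and O7-C4 at the saddle point. 36% into the stretch of the path in which the bonds change, the electronic energy at B3LYP-D3(BJ)/def2-SVP in the gas phase stands at 10.9 kcal/mol above the complex of the two partners; C5-C3 is 2.01 Å long (bond order 0.52), O7-C4 is 2.52 Å long (0.20). The point at 36% of that stretch is not the path's end: its energy stands 43.2 kcal/mol above the minimum at the product end of the path. The step has a reaction energy of -32.3 kcal/mol in electronic energy between the minima at the two ends of the path at B3LYP-D3(BJ)/def2-SVP in the gas phase.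

How high is the barrier at the saddle point? The calculation finds a barrier of 10.9 kcal/mol in electronic energy above the complex of the two partners at B3LYP-D3(BJ)/def2-SVP in the gas phase. Beside it stands a barrier of 16.2 kcal/mol in electronic energy above the complex of the two partners at ωB97M-V/def2-TZVP//B3LYP-D3(BJ)/def2-SVP in the gas phase.

How far have the two forming bonds come at the transition state? The two forming bonds have made 36% of their change in bond order at the transition state, on average: by that measure (under 40% early, over 60% late) it is early; where it lies on the way, in per cent of the stretch, is another measure. Which of C5-C3 and O7-C4 has come further there? At the transition state, C5-C3 is further along than O7-C4. And do the two bonds change together or one after the other? Along the path O7-C4 lags behind C5-C3. C5-C3 reaches half of its change at 35% of the stretch of the path in which the bonds change, and O7-C4 reaches half of its change at 70% of that stretch. The path runs in one stage.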